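As drawn, `FC(F)(F)[C:2]([CH:3]=[C:8]=[O:6])=[O:7].CC(C)[CH:4]=[O:10]>>CC(C)[C@@H:4]1[O:7][C:2](C(F)(F)F)=[CH:3][C:8](=[O:6])[O:10]1` places a trifluoromethyl group on C2 and an isopropyl group on C4, with one hydrogen on each of C3 and C4. The step drawn here, read from left to right, is a [4+2] cycloaddition of an alpha-oxoketene with a carbonyl compound to a 1,3-dioxin-4-one. On the left stand two molecules. The alpha-oxoketene `FC(F)(F)[C:2]([CH:3]=[C:8]=[O:6])=[O:7]` is an open chain: C2 holds the ketone oxygen O7 by a double bond and is joined by a single bond to C3, and C3, C8 and O6 make up the ketene unit, with double bonds on both sides of C8. Its partner `CC(C)[CH:4]=[O:10]` is isobutyraldehyde, an aldehyde whose carbon C4 is doubly bonded to O10. On the right stands one molecule, `CC(C)[C@@H:4]1[O:7][C:2](C(F)(F)F)=[CH:3][C:8](=[O:6])[O:10]1`, with a six-membered ring running through C4, O7, C2, C3, C8 and O10. Two bonds form: O7-C4 joins the ketone oxygen to the aldehyde carbon, and C8-O10 joins the ketene carbon to the aldehyde oxygen. No link between two atoms is gone altogether. O7-C2 drops to a single bond, C3-C8 drops to a single bond, C4-O10 drops to a single bond, and C2-C3 rises to a double bond. In the product C4 carries both ring oxygens and is a stereocentre drawn with one configuration, and C8 bears the carbonyl oxygen O6. Electronic energies in the gas phase are used throughout; a reaction energy is the difference between the separate, relaxed molecules of the two sides; one set of geometries, optimised at B3LYP-D3(BJ)/def2-SVP, serves both levels. From M06-2X/def2-TZVP to ωB97M-V/def2-TZVP this step's reaction energy goes from -34.5 kcal/mol to -32.7 kcal/mol, a shift of +1.8 kcal/mol. Among the 473 steps counted for this class, the shift has its median at +1.9 kcal/mol; +1.2 kcal/mol to +2.5 kcal/mol holds eight of ten; among those counted, this step lies inside that span. For a further step of this class, its reaction energy at M06-2X/def2-TZVP plus 1.9 kcal/mol stands for the one at ωB97M-V/def2-TZVP, with a margin of 0.7 kcal/mol, that span's farthest reach from its median; the margin tells how well the one level can stand in for the other in this class, not how accurate either is. On this step: -34.5 kcal/mol plus 1.9 kcal/mol gives -32.6 kcal/mol; the calculation at ωB97M-V/def2-TZVP has -32.7 kcal/mol; 0.1 kcal/mol apart, inside the margin.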